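The forecaster pictured a linear dipole with an ester group on its carbon end, and it pictured across from it a cyclic enol ether with a ketone in the ring. The step as drawn is `COC(=O)[C:1]#[N+:3][S-:9].CO[C:6]1=[CH:2]CCC1=O>>COC(=O)[C:1]1=[N:3][S:9][C@@H:2]2CCC(=O)[C@:6]12OC`. The step drawn here, read from left to right, is a 1,3-dipolar cycloaddition of a nitrile sulfide to an alkene. Partner A is `COC(=O)[C:1]#[N+:3][S-:9]`, which bears C1, N3 and S9, and partner B is `CO[C:6]1=[CH:2]CCC1=O`, which bears C2 and C6.

Read off the drawing, the ester group sits on C1, while N3 carries the formal positive charge and S9 the formal negative one. Partner B has a ring of five atoms. C6 bears the methoxy group and is bonded to the ketone carbon, and C2 is the other end of the ring double bond. C1-C6 and S9-C2 are the new bonds, C1-N3 drops to a double bond, and C6-C2 drops to a single bond.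

The forecaster reasoned that the ester group would make C1 the electrophilic end of the dipole. It reasoned that the sulfur end would be soft and nucleophilic. The methoxy group and the ketone were thought to pull against each other at the double bond, so the electronic match should be moderate. The forecaster expected C6 to become a fully substituted carbon, and it expected the barrier to carry the cost of that. The forecaster inferred a strong driving force from the new carbon-carbon and carbon-sulfur bonds. The forecaster reasoned that a carbon-sulfur bond is long by nature and should form loosely. It expected C1-C6 to be the tighter and more advanced of the two contacts at the saddle point. The forecaster concluded that the transition state should lie early, with both bonds still a good way from their final lengths.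

On to the calculation, starting with the energy. In what comes, barriers are counted from the complex of the two partners; unless something else is named they are given in electronic energy, in the gas phase, at ωB97M-V/def2-TZVP//B3LYP-D3(BJ)/def2-SVP. The path has a single stage, and its saddle point carries a single imaginary frequency of 352i cm-1. The whole step comes out at a reaction energy of -39.0 kcal/mol in electronic energy between the minima at the two ends of the path at ωB97M-V/def2-TZVP//B3LYP-D3(BJ)/def2-SVP in the gas phase. Getting over the saddle point costs a barrier of 15.6 kcal/mol in electronic energy above the complex of the two partners at ωB97M-V/def2-TZVP//B3LYP-D3(BJ)/def2-SVP in the gas phase. The blind forecast of 11.0 kcal/mol for the barrier in electronic energy above the complex of the two partners at ωB97M-V/def2-TZVP//B3LYP-D3(BJ)/def2-SVP in the gas phase lies 4.6 kcal/mol under the calculated value.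

What goes into that climb? Pulling each partner into its saddle-point shape has a price, and the electronic distortion energy of partner B at B3LYP-D3(BJ)/def2-SVP in the gas phase, 9.2 kcal/mol, is smaller than that of partner A, 22.3 kcal/mol. Set against it stands an electronic interaction energy of -27.8 kcal/mol between the two distorted partners at the transition state at B3LYP-D3(BJ)/def2-SVP in the gas phase. For the frontier orbitals, the gap from the HOMO of partner B to the LUMO of partner A at B3LYP-D3(BJ)/def2-SVP, 3.9 eV, is smaller than the gap from the HOMO of partner A to the LUMO of partner B at B3LYP-D3(BJ)/def2-SVP, 5.2 eV.

Next come the two new bonds, C1-C6 on the carbon side and S9-C2 on the sulfur side. The optimised structure has C1-C6 at 2.34 Å at the transition state. The forecast of 2.28 Å for C1-C6 is 0.06 Å shorter than the calculated value and counts as a hit. The sulfur end of the dipole shows S9-C2 at 2.46 Å. The forecast of 2.55 Å for S9-C2 is 0.09 Å longer than the calculated value and counts as a hit. For scale, the finished bonds stand at C1-C6 at 1.54 Å at the product end of the path and S9-C2 at 1.84 Å.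

Bond orders give a second measure of the same thing. By bond order is meant the Wiberg bond order in the IAO basis, by charge the IAO charge, at B3LYP-D3(BJ)/def2-SVP. The bond order of C1-C6 at the transition state, 0.24, is smaller than that of S9-C2, 0.40. The old bonds in the same structure stand at a C1-N3 bond order of 2.11 at the transition state and a C6-C2 bond order of 1.36. As for the motion across the saddle point, of the stretching of the two forming bonds in the imaginary mode, C1-C6 makes up 55%.

Charges on the atoms that meet come next. The sulfur end starts with a charge of -0.01 e on S9 at the reactant end of the path and arrives with a charge of 0.13 e on S9 at the transition state. The carbon end of the dipole starts with a charge of 0.05 e on C1 at the reactant end of the path and arrives with a charge of 0.02 e on C1 at the transition state. Across the two molecules, the saddle point has a net charge of 0.00 e on partner A at the transition state and a net charge of 0.00 e on partner B at the transition state.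

How far have the bonds come? C1-C6 has covered 26% of the way to its product bond order at the transition state, and S9-C2 has covered 41% of the way to its product bond order. The forecast that C1-C6 would be the more advanced of the two contacts does not hold. On average the two forming bonds stand at 33% of their change in bond order.

That leaves the look of the saddle point as a whole. The blind forecast that the transition state would be early holds: the saddle point is early.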